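We put the molecule on the board: `CCc1c(NC(CC)CC)n[c:4]([O:1]C)[c:9](-[c:8]2[c:5]([Cl:7])cc(Cl)c[cH:6]2)[n:3]1`. Behind both energies and geometries stands OrbMol v2, which is a neural network potential. We begin at the ethyl group on the far end, whose methylene carbon sits on a pyrazine ring, a six-membered ring with its nitrogens opposite each other. The next ring carbon carries an amino nitrogen, and that nitrogen holds a carbon with an ethyl arm on each side. Following the ring round, past the unlabelled ring nitrogen and C4, we reach C9. From C9 a single bond runs to C8 of a benzene ring, which has a chlorine opposite C8. No bond forms or breaks: this is a turn around the bond linking two aromatic rings, by way of the flat form. Around C8-C9, C6 bears a hydrogen, C5 bears a chlorine, N3 is bare and C4 bears a methoxy group.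

The drawing leaves questions open. Which edge of the benzene ring slides past which edge of the pyrazine ring? How near do the passing atoms come? What does the passage cost in energy, and do the two ends sit level?

We take the turn first. The twist about C8-C9 reads 0° in the transition state, against about 60° in the form it leaves and about 60° in the form it reaches. At the transition state C5 faces N3 and C6 faces C4. The passage with C5 facing C4 was not computed. Our eyes go next to the atoms that pass each other. Where C5 passes N3, the nearest approach is Cl7···N3 at 2.84 Å. Where C6 passes C4, the nearest approach is H6···O1 at 2.00 Å. The potential was trained to match ωB97M-V in def2-TZVPD. Then we check the axle itself and the angle beside it. At the transition state C8-C9 measures 1.49 Å; it is 1.48 Å in the form it leaves and 1.48 Å in the form it reaches. At the saddle point the angle C5-C8-C9 comes to 125°; it is 122° in the form it leaves and 122° in the form it reaches. Barriers count from the first minimum, in gas-phase electronic energy. The path crosses a saddle point 7.1 kcal/mol above the start. The path was followed from a single initial conformer. End minus start comes to 0.2 kcal/mol, and the two count as level.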